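`C/[N+:3]([CH2-:4])=[CH:2]/C.C[CH:5]=[CH2:7]>>C[N:3]1[CH2:4][C@@H:5](C)[CH2:7][C@H:2]1C`

`C[N+:3](=[CH2:2])[CH2-:4].C[CH:5]=[CH2:7]>>C[N:3]1[CH2:2][CH2:7][C@@H:5](C)[CH2:4]1`

The two reactions shown share their class: either one, taken from left to right as drawn, is a 1,3-dipolar cycloaddition of an azomethine ylide to an alkene.

Both the methyl member and the hydrogen member take the same alkene, with C5 double-bonded to C7 and a methyl group on C5. On the left-hand side of each, that alkene stands beside an azomethine ylide, built on the three-atom chain of C2, N3 and C4, with a plus charge on N3 and a minus charge on C4. On the right-hand side of each stands one neutral molecule, a five-membered ring of N3, C4, C5, C7 and C2. That ring holds two new bonds, C2-C7 and C4-C5. C2-N3 drops to a single bond, and so does C7-C5. The one changed group sits directly on C2, an atom whose bonds change, on both sides of the arrow: the methyl member has a methyl group there, where the hydrogen member has a second hydrogen.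

Neither kind of energy has structures of its own: structures and harmonic frequencies are those of B3LYP-D3(BJ)/def2-SVP; lower means further towards the negative; at 1.0 kcal/mol or less apart, two reaction energies are too close to call; a reaction energy is, for both members, the difference between the separate, relaxed molecules of the two sides, left-hand side subtracted from right-hand side; what is compared throughout is the reaction energy at B3LYP-D3(BJ)/def2-SVP in the gas phase; a molecule's zero-point-corrected energy takes in, beside the electronic energy, the energy that its harmonic vibrations keep at absolute zero.

Taken in electronic energy, the reaction energy is -66.7 kcal/mol in the methyl member's case and -69.1 kcal/mol in the hydrogen member's; the hydrogen member's reaction energy is the lower of the two, by 2.4 kcal/mol.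

In the zero-point-corrected energy the reaction energy of the methyl member is -60.2 kcal/mol and that of the hydrogen member -62.5 kcal/mol; the hydrogen member's reaction energy is the lower of the two, by 2.3 kcal/mol.

Subtracting the methyl member's reaction energy from the hydrogen member's gives the energy of a formal exchange: the hydrogen member's reaction forwards, the methyl member's backwards.

The step from electronic energy to the zero-point-corrected energy changes the reaction energy of the methyl member by +6.5 kcal/mol and that of the hydrogen member by +6.6 kcal/mol; with its sign, the difference is -2.4 kcal/mol before and -2.3 kcal/mol after the change, 0.1 kcal/mol apart.

For 603 counted pairs from 487 reactions of the class, a reaction energy shifts by 5.3 kcal/mol in the median, a difference by 0.3 kcal/mol (sizes only); eight in ten differences change by 0.7 kcal/mol at most; for the 488 pairs that can be ranked in electronic energy, the ranking in the zero-point-corrected energy is the same in 478, reversed in none and too close to call in 10; this pair is one of the pairs counted for the class.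

For a pair of the class that was not counted, take the difference as it stands in electronic energy and use that value in the zero-point-corrected energy: eight pairs out of ten stay within 0.7 kcal/mol; of the 488 ranked pairs the ranking survives in 478; for a single reaction energy the median shift is 5.3 kcal/mol: at least twice a difference's 0.3 kcal/mol; what is measured is the change of the kind of energy, not the error of the harmonic treatment.

Held against that rule, this pair's difference changes by 0.1 kcal/mol, within the rule's 0.7 kcal/mol; the ranking is the same both times: the hydrogen member lies lower in electronic energy and in the zero-point-corrected energy.

How often such an estimate holds was counted on some computed cases of the class; for further cases it may hold less often.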